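`c1ccc(C[C:4](=[CH2:7])[CH2:2][O:8][C:3]#[N:1])cc1>>c1ccc(C[C:4]([CH2:7][N:1]=[C:3]=[O:8])=[CH2:2])cc1`

`COC(=O)O[C:4](=[CH2:7])[CH2:2][O:8][C:3]#[N:1]>>COC(=O)O[C:4]([CH2:7][N:1]=[C:3]=[O:8])=[CH2:2]`

Read from left to right, both reactions drawn here are of one class: each is a [3,3]-sigmatropic rearrangement of an allylic cyanate or thiocyanate to an isocyanate or isothiocyanate.

Both reactions keep the same core. A three-carbon allyl unit runs from the methylene end C7, through C4, to the methylene C2, with a double bond C4-C7 and a single bond C2-C4. C2 carries the cyanate: O8, then C3, then N1 at the end of a triple bond. The benzyl member and the methoxycarbonyloxy member make the same bond changes. N1-C7 forms, and O8-C2 breaks. C4-C7 drops to a single bond, C2-C4 rises to a double bond, C3-O8 rises to a double bond, and N1-C3 drops to a double bond. The reacting atoms N1, C3, O8, C2, C4 and C7 form a ring of six atoms at the transition state. One group differs, and it stands on C4. In the benzyl member that group is a methylene carrying a phenyl ring, attached to C4 through carbon. In the methoxycarbonyloxy member it is attached to C4 through an oxygen, which leads on to a carbonyl carbon bearing a methoxy group. C4 makes no new bond and breaks none; it stands next to C2 and C7, which do. Each product keeps that group on C4, now with a double bond to C2, and carries the isocyanate nitrogen N1 on C7.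

At 1.0 kcal/mol or less a gap counts as too close to call; for either member a barrier is the height above the reactant at its lowest located minimum; one set of geometries, from B3LYP-D3(BJ)/def2-SVP, serves both levels; the numbers compared are electronic energies in the gas phase.

The benzyl member comes to a barrier of 16.3 kcal/mol at B3LYP-D3(BJ)/def2-SVP, the methoxycarbonyloxy member to one of 18.9 kcal/mol; between the two lies a gap of 2.6 kcal/mol, the benzyl member being the lower.

At ωB97M-V/def2-TZVP one finds a barrier of 21.1 kcal/mol for the benzyl member and of 22.0 kcal/mol for the methoxycarbonyloxy member; at 0.9 kcal/mol apart the two are too close to call.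

From B3LYP-D3(BJ)/def2-SVP to ωB97M-V/def2-TZVP the benzyl member's barrier moves by +4.8 kcal/mol and the methoxycarbonyloxy member's by +3.1 kcal/mol; the gap, the methoxycarbonyloxy member's barrier less the benzyl member's, goes from +2.6 kcal/mol to +0.9 kcal/mol: a move of 1.7 kcal/mol.

Taking the counted pairs of the class together, 206 pairs of 148 reactions, the same change of level moves a barrier by 5.0 kcal/mol in the median and a pair's gap by 0.7 kcal/mol, sizes without sign; eight of ten gaps move by 1.5 kcal/mol or less; counted over the 141 pairs whose gap is called at B3LYP-D3(BJ)/def2-SVP: the same order at ωB97M-V/def2-TZVP in 126, the other order in none, too close to call in 15; this pair is one of those counted.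

For a further pair of this class, what the gap is at B3LYP-D3(BJ)/def2-SVP serves as the estimate at ωB97M-V/def2-TZVP, and 1.5 kcal/mol is what eight of ten keep within; against a gap's 0.7 kcal/mol, a barrier's own median move is 5.0 kcal/mol: twice as much or more; these numbers leave aside how near either level comes to the truth.

The gap of this pair moves by 1.7 kcal/mol, which lies beyond the 1.5 kcal/mol of eight in ten; the benzyl member has the lower barrier at B3LYP-D3(BJ)/def2-SVP; at ωB97M-V/def2-TZVP the two are too close to call.

How often such an estimate holds was counted on some computed cases of the class; for further cases it may hold less often.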